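Begin with what the forecaster could see, and what it could not: it had the structures and the list of bonds that change, and it had no number from the calculation. You have the same drawing in front of you: `O[C@@H]([C@H]1C(=O)N2C([C@]([O-:7])([NH2+:6]CCC)OCC(F)(F)F)=C(S[C@H]3CCNC3)S[C@@H]21)C.[nH:4]1[c:5](=[O:1])cccc1>>[NH:6](CCC)[C@@]([OH:7])(C1N2C(=O)[C@@H]([C@H]2SC=1S[C@@H]1CNCC1)[C@H](O)C)OCC(F)(F)F.[c:5]1([OH:1])cccc[n:4]1`. As drawn, the step is a proton relay via 2-pyridone that turns a zwitterionic tetrahedral adduct into the neutral one. Read the left side with me. N6 bears a positive formal charge and carries H6, O7 bears a negative formal charge, and both are attached to the same carbon. In the pyridone, N4 carries H4 and C5 carries O1. Two bonds form, O7-H4 and H6-O1, and two break, N6-H6 and N4-H4. O1-C5 drops to a single bond.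

What would you reason from that alone? The forecaster reasoned that the adjacent charges would make the substrate very unfavourable. It thought that the oxide at O7 would be an extremely strong base, and that the ammonium at N6 would be a strong acid. It concluded that the step should be strongly downhill, with a very early, low barrier. It pictured the pyridone bridging the two charged sites, and it reasoned that little reorganisation would be needed. What would be left to pay for? The forecaster argued that the cost should come mainly from small heavy-atom contraction.

And how would the two protons compare? The forecaster reasoned that the oxide would be the main driving force, and that N4-H4 should be stretched well beyond its normal length at the transition state. It expected H6 to stay mainly on N6, and it expected H6-O1 to remain fairly long.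

Now open the calculation. Both energies and geometries rest on OrbMol v2 (a neural network potential). One convention for what comes: barriers start from the minimum at the start of the path, as gas-phase electronic energy, where nothing else is named; in that minimum the molecules lie together as one complex.

How large is the barrier? The calculation arrives at a barrier that comes to 5.5 kcal/mol. The blind forecast of 2.0 kcal/mol for the barrier lies 3.5 kcal/mol under the calculated value. The path started from one initial conformer.

Now the bonds. For these, GFN2-xTB provided the bond orders, of Wiberg's kind. Look at N4-H4, the bond that breaks on the pyridone. The optimised structures have an N4-H4 length of 1.05 Å at the path's start and N4-H4 measuring 1.34 Å at the saddle point. The forecast of 1.20 Å for N4-H4 is 0.14 Å shorter than the calculated value. Beside that length stands an N4-H4 bond order of 0.38.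

Where does H4 go? It goes to O7, and for this new bond you find O7-H4 measuring 1.16 Å at the saddle point and O7-H4 measuring 0.99 Å at the path's end. Next to those lengths comes an O7-H4 bond order of 0.48 at the saddle.

Now the other proton, H6. On N6, the computation gives N6-H6 of length 1.05 Å at the reactant end and N6-H6 measuring 1.13 Å at the saddle point. Beside them stands an N6-H6 bond order of 0.63. Set the two breaking bonds side by side: N4-H4 at the saddle, 1.34 Å, is longer than N6-H6, 1.13 Å.

That leaves the oxygen of the pyridone. Its bond to carbon shows an O1-C5 bond order of 1.36 at the transition state, and its new bond to hydrogen shows an H6-O1 bond order of 0.25. For that new bond the optimised structures have H6-O1 of length 1.00 Å at the path's product end and H6-O1 measuring 1.41 Å at the saddle. The guess of 1.40 Å for H6-O1 is 0.01 Å shorter than the calculated value. The potential approximates ωB97M-V in def2-TZVPD. To match DFT on similar steps, the energy of the saddle point was lowered by three tenths of a kcal/mol.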